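`CC[C:3](=[O:5])/[CH:6]=[C:2](/C)[O:1][C:8](=O)COC`

Start with what sits where in the drawing. C3 carries an ethyl group and its carbonyl oxygen O5. C2 carries a methyl group and the oxygen O1, and C6, with its one hydrogen, links C3 to C2. On O1 sits a methoxyacetyl group, joined through its carbonyl carbon C8. Written out, the reaction is `CC[C:3](=[O:5])/[CH:6]=[C:2](/C)[O:1][C:8](=O)COC>>CC/[C:3]([O:5][C:8](=O)COC)=[CH:6]/[C:2](C)=[O:1]`.

Compare the two sides and the main difference is where that acyl group stands: on the left it is on O1, on the right on O5. The ethyl group stays on C3 and the methyl group stays on C2. O5-C8 forms and O1-C8 breaks. C3-C6 rises to a double bond, and so does C2-O1. O5-C3 drops to a single bond, and so does C6-C2.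

The step drawn here, read from left to right, is a 1,5-shift of an acyl group between the two oxygens of an enol ester of a 1,3-dicarbonyl compound.

The saddle point of this step and the minima on both sides were optimised at B3LYP-D3(BJ)/def2-SVP. Every other level below is a single point on those geometries. What I want from the calculation is simple enough. How high is the barrier for this acyl move? What reaction energy goes with it? And how far does each number shift when the level changes?

What follows is electronic energy at B3LYP-D3(BJ)/def2-SVP in the gas phase wherever nothing else is named, with each barrier counted from the reactant at its lowest located minimum.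

On the optimised structures, the acyl move has a 14.0 kcal/mol barrier in electronic energy above the reactant at its lowest located minimum at B3LYP-D3(BJ)/def2-SVP in the gas phase. For the step as a whole, the calculation has a reaction energy in electronic energy between the separate, relaxed molecules of the two sides at B3LYP-D3(BJ)/def2-SVP in the gas phase that comes to 0.9 kcal/mol.

In the first single point, the acyl move has a 12.7 kcal/mol barrier in electronic energy above the reactant at its lowest located minimum at B3LYP/6-31G(d)//B3LYP-D3(BJ)/def2-SVP in the gas phase. The same structures give a reaction energy in electronic energy between the separate, relaxed molecules of the two sides at B3LYP/6-31G(d)//B3LYP-D3(BJ)/def2-SVP in the gas phase that comes to 1.0 kcal/mol. In electronic energy in the gas phase, the change from B3LYP-D3(BJ)/def2-SVP to B3LYP/6-31G(d)//B3LYP-D3(BJ)/def2-SVP lowers the barrier, counted from the reactant at its lowest located minimum, by 1.3 kcal/mol.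

Two more single points come next. In the first of them, the acyl move has an 18.0 kcal/mol barrier in electronic energy above the reactant at its lowest located minimum at M06-2X/6-311+G(d,p)//B3LYP-D3(BJ)/def2-SVP in the gas phase. The step as a whole comes out with a reaction energy in electronic energy between the separate, relaxed molecules of the two sides at M06-2X/6-311+G(d,p)//B3LYP-D3(BJ)/def2-SVP in the gas phase that comes to 0.4 kcal/mol. In electronic energy in the gas phase, the change from B3LYP-D3(BJ)/def2-SVP to M06-2X/6-311+G(d,p)//B3LYP-D3(BJ)/def2-SVP raises the barrier, counted from the reactant at its lowest located minimum, by 4.0 kcal/mol.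

In the second of them, the acyl move has an 18.1 kcal/mol barrier in electronic energy above the reactant at its lowest located minimum at M06-2X/def2-TZVP//B3LYP-D3(BJ)/def2-SVP in the gas phase. The step as a whole comes out with a reaction energy in electronic energy between the separate, relaxed molecules of the two sides at M06-2X/def2-TZVP//B3LYP-D3(BJ)/def2-SVP in the gas phase that comes to 0.5 kcal/mol. In electronic energy in the gas phase, the change from B3LYP-D3(BJ)/def2-SVP to M06-2X/def2-TZVP//B3LYP-D3(BJ)/def2-SVP raises the barrier, counted from the reactant at its lowest located minimum, by 4.1 kcal/mol.

The last single point gives the acyl move a 15.6 kcal/mol barrier in electronic energy above the reactant at its lowest located minimum at ωB97M-V/def2-TZVP//B3LYP-D3(BJ)/def2-SVP in the gas phase. For the step as a whole there is a reaction energy in electronic energy between the separate, relaxed molecules of the two sides at ωB97M-V/def2-TZVP//B3LYP-D3(BJ)/def2-SVP in the gas phase that comes to 0.5 kcal/mol. In electronic energy in the gas phase, the change from B3LYP-D3(BJ)/def2-SVP to ωB97M-V/def2-TZVP//B3LYP-D3(BJ)/def2-SVP raises the barrier, counted from the reactant at its lowest located minimum, by 1.6 kcal/mol.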